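Start with what sits around the reacting atoms. In the aldehyde `CC[CH:8]=[O:7]` the carbonyl carbon C8 carries an ethyl group and one hydrogen of its own, and it is double-bonded to O7. In the partner `[H]/N=[CH:9]/[NH2:1]` the carbon C9 sits between two nitrogens: an imine nitrogen on one side, the amino nitrogen N1 on the other. C9 bears the hydrogen H9, and N1 bears H1 along with a second hydrogen that stays where it is.

The products are `CC[CH2:8][OH:7]` and `N=[C:9]=[NH:1]`. Reading the two sides against each other gives the bookkeeping. C8-H9 forms and O7-H1 forms. C9-H9 breaks and N1-H1 breaks. The carbonyl bond C8-O7 drops to a single bond, and N1-C9 rises to a double bond. The amidine hands two hydrogens across to the carbonyl group, one from carbon to carbon and one from nitrogen to oxygen. The six atoms C8, O7, H1, N1, C9 and H9 close a ring at the transition state.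

That leaves the questions a drawing cannot settle. How high is the climb? Where do the two hydrogens stand at points along the way? Do the two bonds that the amidine gives up go as a pair or one by one?

Two conventions are needed before any value appears. For the energies, barriers are counted from the complex of the two partners; unless something else is named they are given in electronic energy, in the gas phase, at B3LYP-D3(BJ)/def2-SVP. For the bonds, by bond order is meant the Wiberg bond order in the IAO basis.

Now walk the path from the reactant end. The thing to look at is each hydrogen and its two neighbours: H9 between C9 and C8, H1 between N1 and O7. The calculation gives a point on the way up: at 24% of the stretch of the path in which the bonds change the electronic energy at B3LYP-D3(BJ)/def2-SVP in the gas phase is 24.4 kcal/mol above the complex of the two partners, with C8-H9 at 1.64 Å (bond order 0.13), O7-H1 at 1.58 Å (0.11), C9-H9 at 1.12 Å (0.80), N1-H1 at 1.02 Å (0.79).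

Next comes the top of the profile. For the height, the calculation gives a 43.3 kcal/mol barrier in electronic energy above the complex of the two partners at B3LYP-D3(BJ)/def2-SVP in the gas phase. A single-point energy on the same geometry gives a 50.8 kcal/mol barrier in electronic energy above the complex of the two partners at ωB97M-V/def2-TZVP//B3LYP-D3(BJ)/def2-SVP in the gas phase.

Past the top, look again at the same two hydrogens and at which neighbour each one now holds on to. On the product side of the summit the calculation finds that at 76% of the stretch of the path in which the bonds change the electronic energy at B3LYP-D3(BJ)/def2-SVP in the gas phase is 30.0 kcal/mol above the complex of the two partners, with C8-H9 at 1.12 Å (bond order 0.85), O7-H1 at 1.01 Å (0.69), C9-H9 at 1.74 Å (0.10), N1-H1 at 1.54 Å (0.19).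

What remains is the question of the two bonds that the amidine gives up, one at its carbon and one at its nitrogen. On that the calculation finds that along the path C9-H9 and N1-H1 change together.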